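`C[C:7](/[CH:5]=[CH:2]\[CH3:8])=[CH:3]\F`

Fluorine sits on C3, which is doubly bonded to C7, and C7 carries a methyl group. Next along the chain comes C5, doubly bonded to C2, and C2 carries C8, a methyl carbon that holds H8. The step as drawn is `C[C:7](/[CH:5]=[CH:2]\[CH3:8])=[CH:3]\F>>C/[C:7](=[CH:5]/[CH:2]=[CH2:8])[CH2:3]F`. At the hydrogen, H8-C8 breaks and H8-C3 forms. The drawing also moves the double bonds: C8-C2 rises to a double bond, C5-C7 rises to a double bond, C2-C5 drops to a single bond and C7-C3 drops to a single bond. So C3 ends as a saturated carbon holding fluorine and the former H8, and C8 ends as a terminal methylene carbon.

The step drawn here, read from left to right, is a [1,5]-sigmatropic hydrogen shift.

From these structures the forecaster pictured a cyclic array in which H8 would bridge C8 and C3. The forecaster expected a path in one stage with a single transition state. The forecaster reasoned that H8 would stand roughly midway between C8 and C3 at the saddle point, and it inferred that the two bonds to H8 would change in lockstep. It argued that the symmetry of the hydrogen transfer would keep the transition state central. It judged that the partial bonds in the cyclic array would set the height of the barrier.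

Now to the calculation. The level is B3LYP-D3(BJ)/def2-SVP in the gas phase, the energies are given in electronic energy and a barrier is counted from the minimum at the reactant end of the path, unless something else is named. The bond orders are of Wiberg's kind, in the IAO basis.

The atom to watch is H8, between C8 and C3. 5% of the way along the stretch of the path in which the bonds change, the electronic energy at B3LYP-D3(BJ)/def2-SVP in the gas phase lies 15.7 kcal/mol above the minimum at the reactant end of the path; H8-C3 measures 2.01 Å (bond order 0.05), H8-C8 measures 1.11 Å (0.89).

Where does the transition state lie? The transition state lies at 51% of the stretch of the path in which the bonds change. The blind forecast that the transition state would be central holds: the two forming and breaking bonds have made 51% of their change in bond order at the transition state, on average: by that measure (under 40% early, over 60% late) it is central; where it lies on the way, in per cent of the stretch, is another measure.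

How do the two bonds to H8 stand against each other at that point? H8-C8 and H8-C3 are about equally far along at the transition state. Over the stretch as a whole, H8-C8 is half changed at 50% of the stretch of the path in which the bonds change, and H8-C3 is half changed at 52% of that stretch. On their sequence, the blind forecast that the two bonds would change together along the path is left without a verdict here.

How high is the barrier? The calculation gives a barrier that comes to 37.3 kcal/mol in electronic energy above the minimum at the reactant end of the path at ωB97M-V/def2-TZVP//B3LYP-D3(BJ)/def2-SVP in the gas phase. Beside it stands a barrier that comes to 33.5 kcal/mol in electronic energy above the minimum at the reactant end of the path at B3LYP-D3(BJ)/def2-SVP in the gas phase. The blind forecast of 36.0 kcal/mol for the barrier in electronic energy above the minimum at the reactant end of the path at B3LYP-D3(BJ)/def2-SVP in the gas phase lies 2.5 kcal/mol over the calculated value.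

As for the form of the path, the blind forecast that the path would run in one stage holds: the path runs in one stage.

Turn again to H8 and C3. 74% of the way along the stretch of the path in which the bonds change, the electronic energy at B3LYP-D3(BJ)/def2-SVP in the gas phase lies 23.6 kcal/mol above the minimum at the reactant end of the path; H8-C3 measures 1.15 Å (bond order 0.80), H8-C8 measures 1.77 Å (0.13). From the point at 74% of that stretch the energy has 20.1 kcal/mol yet to fall to the minimum at the product end of the path. The step as a whole comes with a 3.5 kcal/mol reaction energy in electronic energy between the minima at the two ends of the path at B3LYP-D3(BJ)/def2-SVP in the gas phase.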